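The two reactants are `[CH2:8]=[CH2:7]` and `C[CH:4]([OH:5])[N:1](C)C`. In the second, C4 carries four different things: a methyl group, a hydrogen, the hydroxyl oxygen O5 with its hydrogen H5, and the nitrogen N1, which bears two methyl groups of its own. The alkene carbons C7 and C8 carry only hydrogens. The products are `C[CH:4]=[O:5]` and `[CH3:8][CH2:7][N:1](C)C`. Setting the two sides next to each other, C8-H5 forms and C7-N1 forms, while H5-O5 breaks and N1-C4 breaks. C4-O5 rises to a double bond, and C7-C8 drops to a single bond. The reacting atoms N1, C4, O5, H5, C8 and C7 make up a ring of six atoms at the transition state.

The forecaster reasoned that an alkene without any substituent should be a reluctant partner. It reasoned that the alkene would have to take a hydrogen from a weakly acidic hydroxyl group, and that the nitrogen would have to bond to a carbon with nothing on it to help. The forecaster expected both partners to need much distortion and therefore expected a costly climb. On the geometry, the forecaster thought the hydrogen transfer should be the most advanced change. It reasoned that the emerging carbonyl group would expel the nitrogen only once the oxygen had begun to give up its hydrogen. The new bond from carbon to hydrogen was thus expected to look like a stretched bond of its kind, and the bond from carbon to nitrogen was expected to be lengthened a good deal.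

The energies are electronic energies at B3LYP-D3/TZVP in the gas phase, each side as the set optimised it, each molecule on its own: the energies and the saddle point come from the RGD1 data set, which assigned the saddle point to this reaction with a trained classifier and reports no path followed from it at a DFT level. Ours are the bond orders (Wiberg, IAO basis) and the IAO charges, at B3LYP-D3(BJ)/def2-SVP on the set's geometries.

The optimised saddle point has C8-H5 at 1.51 Å and C7-N1 at 1.75 Å and H5-O5 at 1.15 Å and N1-C4 at 1.57 Å at the transition state. For the hydrogen's new bond, the forecast of 1.35 Å for C8-H5 was 0.16 Å too short. The forecast of 1.95 Å for N1-C4 was 0.38 Å too long. How far has each of the four bonds come? On the hydrogen's side of the ring, C8-H5 has made 39% of its change in bond order, and H5-O5 has made 41% of its change in bond order. On the nitrogen's side, C7-N1 has made 65% of its change in bond order, and N1-C4 has made 17% of its change in bond order. By these shares, the guess that the hydrogen transfer would be the most advanced change does not hold, as C7-N1 is further along. Regarding the pair that was set against each other, the forecast that C8-H5 would be further along than N1-C4 at the transition state holds: C8-H5 is further along than N1-C4 at the transition state; by the shares of their change, 39% for C8-H5 and 17% for N1-C4. The nitrogen's own two bonds can also be compared: C7-N1 is further along than N1-C4 at the transition state. For the ring as a whole, on average the four forming and breaking bonds stand at 40% of their change in bond order at the transition state, and this is a central transition state.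

Only now the energies. The calculation gives a barrier above the separate reactants that comes to 30.4 kcal/mol. On this height, the blind forecast of 41.0 kcal/mol for the barrier was 10.6 kcal/mol too high. The two sides differ by a reaction energy that comes to -11.3 kcal/mol. The back reaction faces a 41.8 kcal/mol reverse barrier above the separate products.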